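Which bonds must change in `CC(=O)[C@H:3]1[CH:9]=[N:1][CH2:4]1>>CC(=O)/[CH:3]=[CH:9]\[N:1]=[CH2:4]`? C3-C4 breaks. C3-C9 rises to a double bond, N1-C4 rises to a double bond, and C9-N1 drops to a single bond. The step drawn here, read from left to right, is a four-electron ring opening of a 1-azetine. The reactant as drawn holds a ring of four atoms with an acetyl group on one ring carbon; the product as drawn holds no ring, and its chain carries that acetyl group at one end and a methylene end at the other.

A sceptic stops here and asks what is still open. How high does the saddle point stand above the reactant? Does that height stay put when the bare electronic energy gives way to another kind of energy? From which point is the count made? And where does the step end, relative to where it began? None of this can be read off the drawing, and each question needs its own number.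

Before any height can mean anything, its terms have to be fixed: what follows is electronic energy at ωB97M-V/def2-TZVP on geometries from B3LYP-D3(BJ)/def2-SVP in the gas phase wherever nothing else is named, with each barrier counted from the reactant at its lowest located minimum. This step faces a barrier of 32.4 kcal/mol in electronic energy above the reactant at its lowest located minimum at ωB97M-V/def2-TZVP//B3LYP-D3(BJ)/def2-SVP in the gas phase.

Zero-point energy is the vibrational energy that a molecule keeps even in its vibrational ground state, which a bare electronic energy leaves out. What does that term do to this barrier? With it, the step faces a barrier of 31.2 kcal/mol in electronic energy with zero-point energy above the reactant at its lowest located minimum at ωB97M-V/def2-TZVP//B3LYP-D3(BJ)/def2-SVP in the gas phase. As a correction on its own, going from electronic energy to electronic energy with zero-point energy at B3LYP-D3(BJ)/def2-SVP in the gas phase lowers the barrier, counted from the reactant at its lowest located minimum, by 1.2 kcal/mol.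

Does the thermal part of the enthalpy matter as well? The calculation puts the step at a barrier of 31.0 kcal/mol in enthalpy above the reactant at its lowest located minimum at ωB97M-V/def2-TZVP//B3LYP-D3(BJ)/def2-SVP in the gas phase. Seen as a shift, going from electronic energy to enthalpy at B3LYP-D3(BJ)/def2-SVP in the gas phase lowers the barrier, counted from the reactant at its lowest located minimum, by 1.4 kcal/mol.

The next thing to check is free energy, with the harmonic treatment taken up first. That treatment yields a barrier of 31.7 kcal/mol in free energy (harmonic, 1 atm) above the reactant at its lowest located minimum at ωB97M-V/def2-TZVP//B3LYP-D3(BJ)/def2-SVP in the gas phase. Going from electronic energy to free energy (harmonic, 1 atm) at B3LYP-D3(BJ)/def2-SVP in the gas phase moves the barrier, counted from the reactant at its lowest located minimum, by 0.7 kcal/mol, which counts as about the same.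

How much hangs on the treatment of the low modes? Their other treatment yields a barrier of 31.5 kcal/mol in free energy (low modes after Grimme, 1 atm) above the reactant at its lowest located minimum at ωB97M-V/def2-TZVP//B3LYP-D3(BJ)/def2-SVP in the gas phase. Going from electronic energy to free energy (low modes after Grimme, 1 atm) at B3LYP-D3(BJ)/def2-SVP in the gas phase moves the barrier, counted from the reactant at its lowest located minimum, by 0.9 kcal/mol, which counts as about the same.

The standard state still has to be tested, for both treatments. The harmonic one now brings a barrier of 31.7 kcal/mol in free energy (harmonic, 1 M) above the reactant at its lowest located minimum at ωB97M-V/def2-TZVP//B3LYP-D3(BJ)/def2-SVP in the gas phase. The treatment of the low modes brings a barrier of 31.5 kcal/mol in free energy (low modes after Grimme, 1 M) above the reactant at its lowest located minimum at ωB97M-V/def2-TZVP//B3LYP-D3(BJ)/def2-SVP in the gas phase.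

From where is all this counted? So far every barrier has used the zero named at the outset. The path itself has a minimum at its reactant end, and that is a starting point of its own. Counted from there, the step faces a barrier of 32.4 kcal/mol in electronic energy above the minimum at the reactant end of the path at ωB97M-V/def2-TZVP//B3LYP-D3(BJ)/def2-SVP in the gas phase.

What is left is where the step leads. The path ends with a -3.5 kcal/mol reaction energy in electronic energy between the minima at the two ends of the path at ωB97M-V/def2-TZVP//B3LYP-D3(BJ)/def2-SVP in the gas phase. The path also has a -9.4 kcal/mol reaction energy in electronic energy between the minima at the two ends of the path at B3LYP-D3(BJ)/def2-SVP in the gas phase.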